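Which bonds have to be made and which broken between the labelled atoms of `C[Si:6](C)(C)[N:4](c1ccc(Br)cc1)[CH:2]=[O:7]>>C[Si:6](C)(C)[O:7]/[CH:2]=[N:4]/c1ccc(Br)cc1`?

As drawn, from left to right, this step is a 1,3-shift of a silyl group from nitrogen to oxygen.

Si6-O7 is the one bond that forms, and Si6-N4 is the one bond that breaks. Two further bonds stay in place and change their order: N4-C2 rises to a double bond, and C2-O7 drops to a single bond.

What does the reactant hold at these atoms? N4 has three neighbours: Si6, C2 and one carbon of a benzene ring. C2 is a formyl carbon, bearing one hydrogen and joined to O7 by a double bond. O7 has C2 as its sole neighbour. Si6 bears three methyl groups in addition to N4. The drawing puts a formal charge on no atom.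

What stands at the edge of the reaction? The benzene ring is six-membered and carries a bromine atom para to the carbon joined to nitrogen. The ring, its bromine, the three methyl groups on silicon and the hydrogen on C2 appear in neither list of changing bonds, and each is drawn in the same place on both sides.

What is new in the product? Si6 now bears O7 in addition to its three methyl groups, and O7 links silicon to C2 through two single bonds. N4 has two neighbours, C2 by a double bond and the benzene ring by a single one. The drawing sets O7 and the benzene ring trans across the C2-N4 double bond.

Both barriers count from the reactant at its lowest located minimum, at B3LYP-D3(BJ)/def2-SVP in the gas phase, with geometries and harmonic frequencies of that level; in this class one molecule passes through the saddle point. Added here is the change in zero-point energy, the energy that a molecule's vibrations keep even at absolute zero. A correction of -0.3 kcal/mol leads from 20.1 kcal/mol in electronic energy to 19.8 kcal/mol with zero-point energy. Four in five of 104 counted reactions of the class show a correction from -0.8 kcal/mol to -0.3 kcal/mol, median -0.5 kcal/mol. Taking 0.5 kcal/mol off the electronic barrier of each of these reactions gave the one with zero-point energy to within 0.3 kcal/mol in at least four cases in five: the margin to keep. For this reaction the median correction gives 19.6 kcal/mol, the computed barrier 19.8 kcal/mol: a gap of 0.2 kcal/mol, inside the margin.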